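What sits on the reacting atoms? The step as drawn is `C/[CH:9]=[S+:5]/[O-:4].O=C(C1CC1)[CH:1]=[CH2:2]>>C[C@@H:9]1[S:5][O:4][CH2:2][C@@H:1]1C(=O)C1CC1`. In the first partner, C9 carries a methyl group and one hydrogen, and S5 is bonded to both C9 and O4, with the formal positive charge on sulfur and the formal negative charge on oxygen. In the second partner, C2 is a bare methylene end, and C1 carries the carbonyl group, whose far side bears a cyclopropane ring.

As drawn, from left to right, this step is a 1,3-dipolar cycloaddition of a sulfine (a thiocarbonyl oxide) to an alkene.

Two bonds form, C9-C1 and O4-C2, and C9-S5 and C1-C2 each drop to a single bond. The transition state is endo, with the carbonyl group s-trans to the C1-C2 double bond, and its reacting atoms form a ring of five atoms.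

What has to be known before anyone quotes a barrier for this saddle point? Which kind of energy is meant? Does the standard state enter? And what happens when the level of theory is exchanged?

The terms come first: what follows is electronic energy at ωB97M-V/def2-TZVP on geometries from B3LYP-D3(BJ)/def2-SVP in the gas phase wherever nothing else is named, with each barrier counted from the separated molecules. On those terms, the step has a barrier of 14.7 kcal/mol in electronic energy above the separated molecules at ωB97M-V/def2-TZVP//B3LYP-D3(BJ)/def2-SVP in the gas phase.

Is bare electronic energy the right quantity to quote? With zero-point energy included, the calculation finds a barrier of 16.5 kcal/mol in electronic energy with zero-point energy above the separated molecules at ωB97M-V/def2-TZVP//B3LYP-D3(BJ)/def2-SVP in the gas phase. What about enthalpy? Here the step shows a barrier of 15.7 kcal/mol in enthalpy above the separated molecules at ωB97M-V/def2-TZVP//B3LYP-D3(BJ)/def2-SVP in the gas phase. Going from electronic energy to enthalpy at B3LYP-D3(BJ)/def2-SVP in the gas phase moves the barrier, counted from the separated molecules, by 0.9 kcal/mol, which counts as about the same.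

And free energy? The same saddle point stands at a barrier of 29.8 kcal/mol in free energy (harmonic, 1 atm) above the separated molecules at ωB97M-V/def2-TZVP//B3LYP-D3(BJ)/def2-SVP in the gas phase. Going from electronic energy to free energy (harmonic, 1 atm) at B3LYP-D3(BJ)/def2-SVP in the gas phase raises the barrier, counted from the separated molecules, by 15.1 kcal/mol.

That figure treats every vibration as harmonic, and a sceptic asks what the soft vibrations do to it. The treatment of low modes after Grimme gives each vibration an entropy between that of a harmonic oscillator and that of a free rotor, closer to the rotor the softer the vibration, and leaves zero-point energy and enthalpy harmonic. Treated this way, the step has a barrier of 30.2 kcal/mol in free energy (low modes after Grimme, 1 atm) above the separated molecules at ωB97M-V/def2-TZVP//B3LYP-D3(BJ)/def2-SVP in the gas phase.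

What does the standard state do? In the harmonic treatment, the calculation arrives at a barrier of 27.9 kcal/mol in free energy (harmonic, 1 M) above the separated molecules at ωB97M-V/def2-TZVP//B3LYP-D3(BJ)/def2-SVP in the gas phase. With the low modes after Grimme, the step has a barrier of 28.4 kcal/mol in free energy (low modes after Grimme, 1 M) above the separated molecules at ωB97M-V/def2-TZVP//B3LYP-D3(BJ)/def2-SVP in the gas phase.

What remains if the structures stay and only the level is exchanged? Keeping the structures of the saddle point and of the minima on both sides as B3LYP-D3(BJ)/def2-SVP gave them, the barrier in electronic energy above the separated molecules in the gas phase is 3.0 kcal/mol at B3LYP-D3(BJ)/def2-SVP, 3.8 kcal/mol at B3LYP-D3(BJ)/6-31G(d), 6.2 kcal/mol at M06-2X/6-31G(d), 8.4 kcal/mol at ωB97X-D/def2-SVP and 14.7 kcal/mol at ωB97M-V/def2-TZVP.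

How far does each level stand from the one that produced the geometries? First, set against B3LYP-D3(BJ)/def2-SVP, B3LYP-D3(BJ)/6-31G(d)//B3LYP-D3(BJ)/def2-SVP moves the barrier, counted from the separated molecules, by 0.8 kcal/mol, which counts as about the same, both in electronic energy in the gas phase. Next, set against B3LYP-D3(BJ)/def2-SVP, M06-2X/6-31G(d)//B3LYP-D3(BJ)/def2-SVP raises the barrier, counted from the separated molecules, by 3.2 kcal/mol, both in electronic energy in the gas phase. Then, set against B3LYP-D3(BJ)/def2-SVP, ωB97X-D/def2-SVP//B3LYP-D3(BJ)/def2-SVP raises the barrier, counted from the separated molecules, by 5.4 kcal/mol, both in electronic energy in the gas phase.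

Where does the step lead? It ends in `C[C@@H:9]1[S:5][O:4][CH2:2][C@@H:1]1C(=O)C1CC1`, with the ring of C9, S5, O4, C2 and C1 closed. The step has a -30.9 kcal/mol reaction energy in electronic energy between the minima at the two ends of the path at B3LYP-D3(BJ)/def2-SVP in the gas phase. The step shows a -26.5 kcal/mol reaction energy in electronic energy between the minima at the two ends of the path at ωB97M-V/def2-TZVP//B3LYP-D3(BJ)/def2-SVP in the gas phase.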